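Which groups sit on the reacting atoms? In `C/[N:1]=[CH:3]/[O:6][C:5](=O)c1cccc(F)c1`, N1 carries a methyl group and is double-bonded to C3, a carbon with one hydrogen. C3 is joined to O6, and O6 to C5. C5 is a carbonyl carbon, and its other neighbour is a benzene ring with fluorine meta to the point of attachment.

What stands on the other side? The product is `C[N:1]([CH:3]=[O:6])[C:5](=O)c1cccc(F)c1`, an imide. Its N1 bears the methyl group, a formyl group made up of C3 and O6, and the acyl group built on C5.

The step drawn here, read from left to right, is a Mumm rearrangement.

Which bonds are new and which are gone? N1-C5 forms, and O6-C5 breaks. C5, with its carbonyl oxygen and its ring, passes from O6 to N1.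

What becomes of the link between N1 and O6 through C3? C3-O6 rises to a double bond, and C3-N1 drops to a single bond.

What surrounds the two atoms that trade C5? On the product side, N1 has three carbon neighbours: the methyl carbon, C3 and C5. O6 has one neighbour there, C3.

Both levels are run on one set of geometries, from B3LYP-D3(BJ)/def2-SVP; reaction energies are differences between the reactant and the product, each at its lowest located minimum; the energies are electronic, in the gas phase.

For this step the calculation gives a reaction energy of -19.4 kcal/mol at B3LYP-D3(BJ)/def2-SVP and of -17.7 kcal/mol at ωB97M-V/def2-TZVP; that is a shift of +1.7 kcal/mol.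

For this class (147 counted steps), the median shift is +2.3 kcal/mol, with eight of ten between +1.5 kcal/mol and +3.1 kcal/mol; among those counted, this step lies inside that span.

Given a further step of the class, the class's rule gives that step's reaction energy at ωB97M-V/def2-TZVP as the one at B3LYP-D3(BJ)/def2-SVP plus 2.3 kcal/mol; 0.8 kcal/mol is the margin (how far that span reaches from its median); that margin is on the change of level alone.

This step by the rule: -19.4 kcal/mol plus 2.3 kcal/mol comes to -17.1 kcal/mol; the calculation at ωB97M-V/def2-TZVP has -17.7 kcal/mol; the difference, 0.6 kcal/mol, is inside the margin.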